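What do I read off this step, and where do I begin?

Begin with what the drawing puts on the reacting atoms: `CC(C)C[c:9]1[n:1][n:7][cH:10][n:3][n:2]1.C[C:11]#[CH:8]>>CC(C)C[C@@:9]12[N:1]=[N:7][C@@H:10]([N:3]=[N:2]1)[C:11](C)=[CH:8]2`. The step drawn here, read from left to right, is a Diels-Alder reaction of an azine with an alkyne.

The azine, `CC(C)C[c:9]1[n:1][n:7][cH:10][n:3][n:2]1`, is a six-membered ring of four nitrogens and two carbons. Its ring carbon C9 carries an isobutyl group and is bonded to N1 and N2, and its ring carbon C10 carries a hydrogen and is bonded to N7 and N3. The alkyne, `[CH:8]#[C:11]C`, has C11 and C8 joined by the triple bond, with a methyl group on C11 and a hydrogen on C8. The product, `C[C:11]1=[CH:8][C@:9]2(CC(C)C)[N:1]=[N:7][C@H:10]1[N:3]=[N:2]2`, is one bicyclic molecule in which three two-atom bridges link C9 and C10: N1-N7, N2-N3 and C8-C11. Two bonds form, C9-C8 and C10-C11. C9-C8 joins the ring carbon with the isobutyl group to the alkyne carbon that holds the hydrogen, and C10-C11 joins the ring carbon that holds the hydrogen to the alkyne carbon that holds the methyl group. No bond breaks. C8-C11, triple in the alkyne, is a double bond in the product. Each of C9-N1, C9-N2, N3-C10 and N7-C10 drops to a single bond. Each of N1-N7 and N2-N3 rises to a double bond.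

One set of geometries, optimised at B3LYP-D3(BJ)/def2-SVP, serves both levels; all energies are electronic energies in the gas phase; each reaction energy is taken between the separate, relaxed molecules of the two sides. From M06-2X/def2-TZVP to ωB97M-V/def2-TZVP this step's reaction energy goes from -34.5 kcal/mol to -37.3 kcal/mol; that is a shift of -2.8 kcal/mol. Among the 182 steps counted for this class, the same change of level shifts the reaction energy by -3.1 kcal/mol in the median, by -4.0 kcal/mol to -2.2 kcal/mol in eight of ten; this step, one of those counted, lies inside that span. Given a further step of the class, take 3.1 kcal/mol off the value at M06-2X/def2-TZVP, and the result estimates that step's reaction energy at ωB97M-V/def2-TZVP; 0.9 kcal/mol is the margin, that span's farthest reach from its median; what the margin covers is the shift's spread among the counted steps, not the error of either level. Applied to this step, the rule turns -34.5 kcal/mol into -37.6 kcal/mol (less 3.1 kcal/mol); the value computed at ωB97M-V/def2-TZVP is -37.3 kcal/mol, 0.3 kcal/mol away, inside the margin; the rule aside, 2.8 kcal/mol separates the value at M06-2X/def2-TZVP from the value at ωB97M-V/def2-TZVP.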